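Which bonds form and which break in each of two rearrangements of a single molecule? `N[N:9]([N:8]=[O:10])[CH:12]=O>>N/[N:9]=[N+:8](\[O-:10])[CH:12]=O` is the first reaction. In it C12-N8 forms and N9-C12 breaks. N8-O10 drops to a single bond. The reactant `N[N:9]([N:8]=[O:10])[CH:12]=O` is built around the nitrogen atom N9, which bears three groups: an unlabelled amino group, a formyl group whose carbon is C12, and a nitroso group made of N8 and O10. The molecule holds a single carbon atom, and its backbone is a chain of three nitrogen atoms. The formyl carbon C12 leaves N9 and arrives at the neighbouring nitrogen N8. The formyl group moves intact, and its hydrogen and its carbonyl oxygen stay on C12 throughout. In the product `N/[N:9]=[N+:8](\[O-:10])[CH:12]=O` the atom N8 is bonded to N9, O10 and C12 and carries a formal positive charge, while O10 carries a formal negative charge. N9 keeps its amino group. The bond joining the two labelled nitrogen atoms is drawn single in the reactant and double in the product. The product is neutral overall, with two opposite formal charges on neighbouring atoms that the reactant did not have.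

`CC(C[CH2:5][NH2:14])[CH:13]=[O:1]>>[H]/[N:14]=[CH:5]/CC(C)[CH2:13][OH:1]` is the second reaction. Here C13-H5 forms and O1-H14 forms, while C5-H5 breaks and N14-H14 breaks. C5-N14 rises to a double bond and C13-O1 drops to a single bond. The reactant `CC(C[CH2:5][NH2:14])[CH:13]=[O:1]` is an open carbon chain with an aldehyde at one end and a primary amine at the other. The formyl group, C13 and O1, sits on a carbon that also bears a methyl group; an unlabelled methylene group links that carbon to C5, and C5 carries the amino nitrogen N14. Two hydrogen atoms change places. H5 passes from C5 to the carbonyl carbon C13, and H14 passes from N14 to the carbonyl oxygen O1. At the transition state the reacting atoms C5, H5, C13, O1, H14 and N14 form a ring of six atoms. The product `[H]/[N:14]=[CH:5]/CC(C)[CH2:13][OH:1]` has an imine where the amine stood and a primary alcohol where the aldehyde stood, and it is drawn free of formal charges.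

Read side by side, the two drawings share several features. Each reactant is an open chain that bears both a formyl group and an amino group, and each stays in one piece from start to end. The roles of these groups differ. In the first reaction the formyl group is carried unchanged from one nitrogen to the next and the amino group looks on; in the second reaction the formyl group is turned into a hydroxymethyl group and the amino group into an imine. The first reaction rewires the links among carbon and nitrogen atoms, whereas the second reaction keeps every link among carbon, nitrogen and oxygen atoms and moves hydrogen atoms alone. Sorted by the atoms at the ends of the changing bonds, one or more of the bonds that form or break in the second reaction end at a hydrogen atom, in the first reaction none does; both start from one molecule and end as one.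

How high is each barrier, and what happens to it on the way from electronic energy to free energy? Each barrier is counted from the minimum at the reactant end of the path; all stand at ωB97M-V/def2-TZVP on geometries from B3LYP-D3(BJ)/def2-SVP in the gas phase. The frequencies at B3LYP-D3(BJ)/def2-SVP give the zero-point and thermal terms; the temperature is 298.15 K. The barrier of the first reaction, kind by kind, in kcal/mol: 40.2 (electronic energy), 38.7 (with zero-point energy), 38.4 (enthalpy), 39.1 (free energy, harmonic, 1 atm), 39.1 (free energy, low modes after Grimme, 1 M). For the second reaction, in kcal/mol: 43.9 in electronic energy, 41.0 with zero-point energy, 39.9 as an enthalpy, 42.4 as a free energy (harmonic, 1 atm), 42.2 as a free energy (low modes after Grimme, 1 M). What does the zero-point energy do to each of them? Adding zero-point energy moves the second reaction's barrier by -2.9 kcal/mol and the first reaction's by -1.5 kcal/mol: the second reaction's step is the lower by 1.4 kcal/mol. And the passage from enthalpy to free energy? Going from enthalpy to free energy (harmonic, 1 atm) moves the second reaction's barrier by +2.5 kcal/mol and the first reaction's by +0.7 kcal/mol: the second reaction's step is the higher by 1.8 kcal/mol. Where does each zero-point step stand among computed reactions of its own kind? The first reaction's zero-point step, -1.5 kcal/mol, lies between the first and the last tenth of the 4,051 computed reactions from one molecule with no hydrogen among the atoms whose bonds form or break: median -1.8 kcal/mol, first and last tenth -3.3 kcal/mol and -0.8 kcal/mol. -2.9 kcal/mol is the second reaction's zero-point step; the 2,900 computed reactions from one molecule with a hydrogen among the atoms whose bonds form or break have a median of -3.7 kcal/mol, with the first tenth at -5.5 kcal/mol and the last at -2.6 kcal/mol: it lies between the two tenths. The last kind of energy also changes the standard state. Moving the standard state from 1 atm to 1 M leaves both free-energy barriers as they are: in each reaction one species goes in and one saddle point comes out. What becomes of the gap between the two reactions along the way? The first reaction's barrier less the second's is -3.7 kcal/mol in electronic energy and -3.1 kcal/mol in free energy (low modes after Grimme, 1 M): the gap moves by less than 1.0 kcal/mol. How often do pairs of this kind show this order of the zero-point steps? As in 81 of 100 pairs of this kind, the reaction with a hydrogen among the atoms whose bonds form or break has the lower zero-point step.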